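Let us take it slowly. What the forecaster could see were the structures, the bonds that change, the level, the medium and the question asked; what it could not see was any number from the calculation. We write the reaction on the board as it stood in front of the forecaster: `CC(C)[C@@H](C(=O)O)[N@@H+:11](CCC1OCC(C)(C)CO1)[C@@:3](Oc1ccccc1)(OC(C)(C)C)[O-:5].[c:7]1(=[O:2])[nH:8]cccc1>>C([N:11]([C@:3](Oc1ccccc1)([OH:5])OC(C)(C)C)[C@@H](C(C)C)C(O)=O)CC1OCC(C)(CO1)C.c1c[c:7]([n:8]cc1)[OH:2]`. The drawing shows a proton relay by way of 2-pyridone that turns a zwitterionic tetrahedral adduct into the neutral one.

We read the left side. N11 bears H11 and a formal positive charge, and it is bonded to C3. C3 also carries the phenoxy group, the tert-butoxy group and O5, which bears a formal negative charge. In the pyridone, N8 bears H8 and C7 carries O2. Across the arrow, two bonds form, O5-H8 and H11-O2, and two break, N11-H11 and N8-H8. On the right, the former H8 sits on O5, the former H11 sits on O2, and both formal charges are gone.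

The forecaster reasoned that a charge-separated adduct would be very unstable in the gas phase. It expected the step to be strongly downhill with a small barrier, since the relay neutralises the charges. It reasoned that O5 should pull H8 off N8 almost without resistance. That should leave O2 strongly basic, and O2 should then take H11 from N11. The forecaster concluded that the saddle point would mainly describe H11 moving between N11 and O2. It expected that saddle point to be early for this hydrogen, since the step should be exothermic. N11-H11 should therefore be moderately stretched, with H11-O2 longer than N11-H11. Aligning the partners should add a small cost to the barrier.

Now we need numbers. Numbers mean gas-phase free energy (low modes treated after Grimme, 298 K, 1 atm), counted from the minimum at the start of the path; in that minimum the molecules form one complex. Behind energies and geometries stands OrbMol v2 (a neural network potential).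

For the balance of the step we write down a -0.4 kcal/mol reaction energy between the two end minima, where the products stay together as one complex. At this level, and between these minima, the step is less downhill than the forecaster expected. The climb comes out as a barrier of 4.8 kcal/mol, and the blind guess of 3.0 kcal/mol for the barrier lies 1.8 kcal/mol under the calculated value. The barrier counts from a single arrangement and conformer of the partners, and a lower one may exist.

Now the hydrogen on the positive nitrogen. We put up N11-H11 measuring 1.04 Å at the path's start. The saddle point has N11-H11 of length 1.11 Å at the saddle, and the forecast of 1.20 Å for N11-H11 is 0.09 Å longer than the calculated value.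

Next comes the other hydrogen, with N8-H8 of length 1.04 Å at the start of the path. The calculation places N8-H8 measuring 1.40 Å at the saddle point beside O5-H8 measuring 1.11 Å at the transition state. Across the arrow we note O5-H8 measuring 0.99 Å at the path's end. N11-H11 in the transition structure, 1.11 Å, is shorter than N8-H8, 1.40 Å.

Lengths alone leave us wanting a second measure. GFN2-xTB yielded the Wiberg bond orders. For H8, the saddle point shows a bond order of 0.31 for N8-H8 at the saddle and a bond order of 0.54 for O5-H8. For H11, the optimised structure has a bond order of 0.68 for N11-H11 and a bond order of 0.20 for H11-O2. Two carbon-oxygen bonds belong on the board as well, with a bond order of 1.12 for C3-O5 and a bond order of 1.38 for O2-C7.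

One distance remains, and we write its final value next to the adduct's partner on the right, H11-O2 measuring 0.99 Å at the path's end. The transition state shows H11-O2 of length 1.48 Å in the transition state, and the forecast of 1.35 Å for H11-O2 is 0.13 Å shorter than the calculated value. The potential mimics ωB97M-V in def2-TZVPD. The energy of the saddle point was lowered by three tenths of a kcal/mol, a correction fitted to DFT on related steps.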